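`CC(=O)[CH:5]=[N+:1]=[N-:4].COC[C:3]#[N:6]`

Two bonds have to be made, C5-C3 and N4-N6, in the reaction `CC(=O)[CH:5]=[N+:1]=[N-:4].COC[C:3]#[N:6]>>COC[C:3]1=[N:6][N:4]=[N:1][C@@H:5]1C(C)=O`. The step drawn here, read from left to right, is a 1,3-dipolar cycloaddition of a diazo compound to a nitrile.

What does the diazo compound bring? It is `CC(=O)[CH:5]=[N+:1]=[N-:4]`, with a chain of three atoms, C5, N1 and N4, drawn with a double bond from C5 to N1 and another from N1 to N4. N1 carries a formal positive charge and N4, the end of the chain, a formal negative charge. C5 bears one hydrogen and an acetyl group, whose carbonyl carbon is bonded to C5.

What does the nitrile bring? It is `COC[C:3]#[N:6]`, methoxyacetonitrile, a neutral molecule with a triple bond between C3 and N6. N6 is the end of the cyano group and has no further substituent. C3 bears a methoxymethyl group: a methylene joined to an ether oxygen, which in turn bears a methyl group.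

Which end meets which? C5, the carbon end of the diazo chain, is bonded to C3, the carbon of the cyano group. N4, the nitrogen end of that chain, is bonded to N6, the nitrogen of the cyano group.

What becomes of the bonds already there? C5-N1 drops to a single bond. C3-N6, a triple bond in the nitrile, stands as a double bond in the product. Between N1 and N4 the drawing has a double bond on both sides of the arrow.

What is new in the product? `COC[C:3]1=[N:6][N:4]=[N:1][C@@H:5]1C(C)=O` holds a ring of five atoms, closed by C5-C3 and N4-N6, and it carries no formal charges. C5 is now a stereocentre, bearing its hydrogen and the acetyl group, and C3 bears the methoxymethyl group on the ring.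

In this class two molecules meet at the saddle point; level, geometries and harmonic frequencies: B3LYP-D3(BJ)/def2-SVP, gas phase; both barriers count from the separated molecules. Zero-point energy is what a molecule's vibrations keep at absolute zero; a barrier takes in its change from starting point to saddle point. This reaction's barrier: 19.1 kcal/mol in electronic energy, 20.3 kcal/mol with zero-point energy; the correction is +1.2 kcal/mol. 47 reactions of the class are counted: their median correction is +1.4 kcal/mol, and four of five run from +0.9 kcal/mol to +1.8 kcal/mol. What to try on a further reaction of the class: add 1.4 kcal/mol, allow a margin of 0.5 kcal/mol; at least four cases in five stayed inside that. For this reaction the sum is 20.5 kcal/mol, the computed barrier 20.3 kcal/mol: a gap of 0.2 kcal/mol, inside the margin.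

How often such an estimate holds was counted on some computed cases of the class; for further cases it may hold less often.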